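Formyl member: `C=C/[CH:6]=[N+:8](/C)[O-:5].C/[CH:4]=[CH:9]/C=O>>C=C[C@@H:6]1[N:8](C)[O:5][C@H:4](C)[C@H:9]1C=O`. Methyl member: `C=C/[CH:6]=[N+:8](/C)[O-:5].C/[CH:9]=[CH:4]/C>>C=C[C@@H:6]1[N:8](C)[O:5][C@H:4](C)[C@H:9]1C`. One class holds both reactions shown: taken from left to right as drawn, either one is a 1,3-dipolar cycloaddition of a nitrone to an alkene.

One change separates the two: the group on C9 is a formyl group in the formyl member and a methyl group in the methyl member. Left-hand side of both: two separate molecules. One is the same nitrone in each, with a vinyl group on C6, a methyl group on N8, a double bond between C6 and N8, a positive formal charge on N8 and a negative one on O5. The other is the alkene, its double bond between C9 and C4, with a methyl group on C4 and the varied group on C9. Right-hand side of both: one molecule, with a ring of five atoms running C6, N8, O5, C4, C9. Two bonds form, C6-C9 and O5-C4. C6-N8 drops to a single bond, C9-C4 drops to a single bond, and the formal charges on N8 and O5 are gone. Position of the varied group: directly on C9, an atom whose bonds change. On the left C9 is one end of the alkene; on the right it is a ring atom bonded to C6 and C4.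

Structures are not part of the comparison: reactants and products are those optimised at B3LYP-D3(BJ)/def2-SVP for both levels; what is compared throughout is the electronic reaction energy in the gas phase; a reaction energy is, for both members, the difference between the separate, relaxed molecules of the two sides, left-hand side subtracted from right-hand side; lower means further towards the negative; at 1.0 kcal/mol or less apart, two reaction energies are too close to call. The formyl member's reaction energy at B3LYP-D3(BJ)/def2-SVP amounts to -19.5 kcal/mol, the methyl member's to -24.3 kcal/mol, so that the methyl member lies 4.8 kcal/mol lower. For the reaction energy at ωB97M-V/def2-TZVP the calculation returns -27.4 kcal/mol for the formyl member and -30.7 kcal/mol for the methyl member: the methyl member is lower in reaction energy by 3.3 kcal/mol. The difference, the methyl member's reaction energy less the formyl member's, is what a formal exchange would cost or give: the methyl member's reaction forwards together with the formyl member's backwards. As the level changes, the formyl member's reaction energy shifts by -7.9 kcal/mol, the methyl member's by -6.4 kcal/mol; the difference was -4.8 kcal/mol and becomes -3.3 kcal/mol: a change of 1.5 kcal/mol. For 534 counted pairs from 643 reactions of the class, 0.8 kcal/mol is the median size of a difference's change, 3.7 kcal/mol that of a reaction energy's shift; in eight pairs out of ten the change is 1.6 kcal/mol or less; for the 385 pairs that can be ranked at B3LYP-D3(BJ)/def2-SVP, the ranking at ωB97M-V/def2-TZVP is the same in 341, reversed in 1 and too close to call in 43; this pair was itself counted for the class. In the case of one more pair from this class, the difference at B3LYP-D3(BJ)/def2-SVP serves as the estimate at ωB97M-V/def2-TZVP, to within 1.6 kcal/mol eight times out of ten; of the 385 ranked pairs the ranking survives in 341; for a single reaction energy the median shift is 3.7 kcal/mol: at least twice a difference's 0.8 kcal/mol; the accuracy of either level is not what these counts test. This pair's own difference changes by 1.5 kcal/mol between the two settings, within the rule's 1.6 kcal/mol; the methyl member stays the lower member, at B3LYP-D3(BJ)/def2-SVP and at ωB97M-V/def2-TZVP.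

How often such an estimate holds was counted on some computed cases of the class; for further cases it may hold less often.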